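On the left of `O=[S@:7]1[O:5][CH2:2][CH:3]=[CH:6][C@H:8]1c1ccccc1Cl>>O=[S:7]=[O:5].Clc1ccccc1/[CH:8]=[CH:6]\[CH:3]=[CH2:2]`, an ortho-chlorophenyl group sits on C8, directly beside S7, and C2, a methylene, sits on O5.

As drawn, from left to right, this step is a retro-hetero-Diels-Alder loss of sulfur dioxide from a sultine to a diene.

The reactant `O=[S@:7]1[O:5][CH2:2][CH:3]=[CH:6][C@H:8]1c1ccccc1Cl` is a ring of six atoms, running S7, O5, C2, C3, C6, C8 and back to S7. S7 also carries an oxygen outside the ring, drawn with a double bond, and S7 and C8 are each drawn with a defined configuration. C3 and C6 share the ring's one carbon-carbon double bond, and each of them carries one hydrogen. On the right stand two separate molecules. One is `O=[S:7]=[O:5]`, in which S7 holds its outside oxygen and O5, each by a double bond. The other is the open-chain diene `[CH2:2]=[CH:3]/[CH:6]=[CH:8]\c1ccccc1Cl`, with the chlorophenyl group on C8 at one end and the methylene C2 at the other. The chlorophenyl group and the C3 arm are drawn cis across the double bond at C8. Two bonds break: C8-S7 and C2-O5. C8-C6 rises to a double bond, C3-C2 rises to a double bond, O5-S7 rises to a double bond, and C6-C3 drops to a single bond.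

By reaction energy is meant the difference between the separate, relaxed molecules of the two sides; all energies are electronic energies in the gas phase; one set of geometries, optimised at B3LYP-D3(BJ)/def2-SVP, serves both levels.

This step's reaction energy is 6.7 kcal/mol at B3LYP/def2-SVP and 15.1 kcal/mol at B3LYP-D3(BJ)/def2-SVP: a shift of +8.4 kcal/mol.

Over 326 counted steps of this class, shifts run from +6.0 kcal/mol to +8.9 kcal/mol in eight cases of ten, with a median of +7.7 kcal/mol; this step, one of those counted, lies inside that span.

On a further step of the class, the reaction energy at B3LYP-D3(BJ)/def2-SVP is estimated as the one at B3LYP/def2-SVP plus 7.7 kcal/mol, allowing 1.7 kcal/mol, as far as that span reaches from the median; such a margin covers the move from one level to the other and says nothing of the error left at the second.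

Applied to this step, the rule turns 6.7 kcal/mol into 14.4 kcal/mol (plus 7.7 kcal/mol); the calculation at B3LYP-D3(BJ)/def2-SVP has 15.1 kcal/mol; the difference, 0.7 kcal/mol, is inside the margin. The def2-SVP basis is too small for the bonds of oxidised sulfur. On the same geometries the more reliable ωB97M-V/def2-TZVP gives this step a reaction energy of +8.5 kcal/mol.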